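Bonds first. In `CC[C:7](=[O:1])[CH-:6][N+:2]#[C:4]C(OC)OC>>CC[c:7]1[o:1][c:4](C(OC)OC)[n:2][cH:6]1` one bond has to be made, C4-O1, and none is drawn as broken. I read the left side atom by atom. O1 is the carbonyl oxygen, double-bonded to C7. C7 carries the ethyl group and is joined to C6. C6 bears one hydrogen and the formal negative charge. N2 bears the formal positive charge and stands between C6 and C4, with a triple bond to C4. C4 carries the dimethoxymethyl group. The chain O1, C7, C6, N2, C4 has five atoms. Joining its two ends makes a five-membered ring, and the right side is drawn with no formal charges. C7-O1 drops to a single bond. C6-C7 gains double-bond character. C4-N2 is a triple bond on the left and a ring bond on the right.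

The step drawn here, read from left to right, is a ring closure of a C-acyl nitrile ylide to an oxazole.

I know what has to change. I still have to find what it costs. The saddle point and the minima on both sides were optimised at B3LYP-D3(BJ)/def2-SVP. Every other level here is a single point on those same structures. There are two of them, M06-2X/6-311+G(d,p) and ωB97M-V/def2-TZVP, and I take them in that order. What does going to the first do to the barrier? What does going to the second do? How high is the barrier at each of the three levels? And where does the product lie against the reactant?

I fix the terms now: what follows is electronic energy at B3LYP-D3(BJ)/def2-SVP in the gas phase, with each barrier counted from the reactant at its lowest located minimum, wherever nothing else is named.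

I take the shifts before the barriers. For the first of the two single-point levels, with B3LYP-D3(BJ)/def2-SVP as the reference, M06-2X/6-311+G(d,p)//B3LYP-D3(BJ)/def2-SVP gives a barrier, counted from the reactant at its lowest located minimum, that is 1.4 kcal/mol higher, in electronic energy in the gas phase. For the second, with B3LYP-D3(BJ)/def2-SVP as the reference, ωB97M-V/def2-TZVP//B3LYP-D3(BJ)/def2-SVP moves the barrier, counted from the reactant at its lowest located minimum, by no more than 0.7 kcal/mol, in electronic energy in the gas phase: the two values count as about the same.

Now the barriers themselves, in the same order. I start at the geometry's own level, where the calculation gives a 4.0 kcal/mol barrier at B3LYP-D3(BJ)/def2-SVP in the gas phase, in electronic energy, above the reactant at its lowest located minimum. Next comes a 5.4 kcal/mol barrier at M06-2X/6-311+G(d,p)//B3LYP-D3(BJ)/def2-SVP in the gas phase, in electronic energy, above the reactant at its lowest located minimum. The third value is a 3.3 kcal/mol barrier at ωB97M-V/def2-TZVP//B3LYP-D3(BJ)/def2-SVP in the gas phase, in electronic energy, above the reactant at its lowest located minimum.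

One question remains, the product against the reactant. The drawn structures leave that number open. I start again at the geometry's own level, and the computed value is a -39.5 kcal/mol reaction energy at B3LYP-D3(BJ)/def2-SVP in the gas phase, in electronic energy, between the reactant and the product, each at its lowest located minimum. Next comes a -45.4 kcal/mol reaction energy at M06-2X/6-311+G(d,p)//B3LYP-D3(BJ)/def2-SVP in the gas phase, in electronic energy, between the reactant and the product, each at its lowest located minimum. The third value is a -47.0 kcal/mol reaction energy at ωB97M-V/def2-TZVP//B3LYP-D3(BJ)/def2-SVP in the gas phase, in electronic energy, between the reactant and the product, each at its lowest located minimum.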